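Student: When somebody quotes the barrier of this cycloaddition, which number do they mean?

Tutor: Let us look at the molecules before any number. The dipole is `COC(=O)[C:4]#[N+:6][N-:5]C`. Its reacting carbon C4 carries a methyl ester group, and its reacting nitrogen N5 carries a methyl group and the formal negative charge; N6 between them carries the formal positive charge. The partner is `C=[C:8]=[CH2:3]`, where C8 is the middle carbon of the cumulated system and C3 is a methylene end. In the product `C=[C:8]1[C:4](C(=O)OC)=[N:6][N:5](C)[CH2:3]1` the C4-C8 bond forms and the N5-C3 bond forms. The triple bond C4-N6 drops to a double bond, and C8-C3 drops to a single bond. The other methylene end stays outside the new ring.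

A forecaster who saw only these structures reasoned that the ester group would stabilise the dipole and make it somewhat slower to react. It reasoned that the three-carbon partner should be a poor one, since its double bonds are unpolarised and bending its middle carbon would cost energy. For the reaction energy the forecaster argued that trading two pi bonds for two sigma bonds should release much energy, and that giving up the cumulated system would add to the release.

Now a convention is needed: what follows is electronic energy at ωB97M-V/def2-TZVP on geometries from B3LYP-D3(BJ)/def2-SVP in the gas phase wherever nothing else is named, with each barrier counted from the separated molecules. For the saddle point the calculation gives a 10.7 kcal/mol barrier in electronic energy above the separated molecules at ωB97M-V/def2-TZVP//B3LYP-D3(BJ)/def2-SVP in the gas phase. On the height of that climb, the blind forecast of 14.0 kcal/mol for the barrier in electronic energy above the separated molecules at ωB97M-V/def2-TZVP//B3LYP-D3(BJ)/def2-SVP in the gas phase came out 3.3 kcal/mol too high. Across the whole step stands a -83.2 kcal/mol reaction energy in electronic energy between the separate, relaxed molecules of the two sides at ωB97M-V/def2-TZVP//B3LYP-D3(BJ)/def2-SVP in the gas phase. The blind forecast of -50.0 kcal/mol for the reaction energy in electronic energy between the separate, relaxed molecules of the two sides at ωB97M-V/def2-TZVP//B3LYP-D3(BJ)/def2-SVP in the gas phase came out 33.2 kcal/mol too high.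

That was one answer to your question, and the same geometries give others: with the saddle point and the minima on both sides kept as optimised at B3LYP-D3(BJ)/def2-SVP, the barrier in electronic energy above the separated molecules in the gas phase comes to 6.1 kcal/mol at B3LYP-D3(BJ)/def2-SVP, 11.4 kcal/mol at B3LYP/6-31G(d), 12.3 kcal/mol at M06-2X/def2-TZVP, 8.8 kcal/mol at PBE0-D3(BJ)/def2-TZVP and 10.7 kcal/mol at ωB97M-V/def2-TZVP. Each can be referred to the level of the geometry. Set against B3LYP-D3(BJ)/def2-SVP, PBE0-D3(BJ)/def2-TZVP//B3LYP-D3(BJ)/def2-SVP raises the barrier, counted from the separated molecules, by 2.6 kcal/mol, both in electronic energy in the gas phase. Set against B3LYP-D3(BJ)/def2-SVP, B3LYP/6-31G(d)//B3LYP-D3(BJ)/def2-SVP raises the barrier, counted from the separated molecules, by 5.3 kcal/mol, both in electronic energy in the gas phase. Set against B3LYP-D3(BJ)/def2-SVP, M06-2X/def2-TZVP//B3LYP-D3(BJ)/def2-SVP raises the barrier, counted from the separated molecules, by 6.2 kcal/mol, both in electronic energy in the gas phase.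

The medium comes at the end. Going from the gas phase to a conductor-like polarizable continuum model of toluene at B3LYP-D3(BJ)/def2-SVP, in electronic energy, moves the barrier, counted from the separated molecules, by 0.9 kcal/mol, which counts as about the same. Going from the gas phase to the SMD (solvation model based on density) continuum model of acetonitrile at B3LYP-D3(BJ)/def2-SVP, in electronic energy, raises the barrier, counted from the separated molecules, by 1.4 kcal/mol. Going from the gas phase to a conductor-like polarizable continuum model of acetonitrile at B3LYP-D3(BJ)/def2-SVP, in electronic energy, raises the barrier, counted from the separated molecules, by 1.6 kcal/mol.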